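`CCC(=O)[C@@H:2]([CH:1]=[CH2:7])[O:4][C:9](OC)=[CH2:5]`

Look at the bonds before anything else. C5-C7 forms, and O4-C2 breaks. Those are the only two that are made or lost outright. What happens around them? In the drawn structures C9-O4 rises to a double bond and so does C2-C1, while C5-C9 drops to a single bond and C1-C7 drops to a single bond as well. Here is the whole step with its labels: `CCC(=O)[C@@H:2]([CH:1]=[CH2:7])[O:4][C:9](OC)=[CH2:5]>>CCC(=O)/[CH:2]=[CH:1]/[CH2:7][CH2:5][C:9](OC)=[O:4]`. You can trace it with a finger: the vinyl end C7 meets the methylene end C5, and the ether oxygen O4 lets go of C2 and ends up as the carbonyl oxygen of a methyl ester.

What does the saddle point look like? The reacting atoms form a ring of six atoms there, a chair, with the ketone carbonyl group s-cis to the forming C2-C1 double bond. The saddle point and the minima on both sides of it were optimised at B3LYP-D3(BJ)/def2-SVP in the gas phase, and the two further levels are single points on those structures.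

Now the questions for today. How high is the barrier? And how does that number depend on the level at which you ask for it?

You need a convention to begin with: unless something else is named, an energy here is an electronic energy at B3LYP-D3(BJ)/def2-SVP in the gas phase, and a barrier is counted from the reactant at its lowest located minimum.

Take the shifts one level at a time, starting from the geometry's own level. In the calculation, going from B3LYP-D3(BJ)/def2-SVP to B3LYP/6-31G(d)//B3LYP-D3(BJ)/def2-SVP, in electronic energy in the gas phase, moves the barrier, counted from the reactant at its lowest located minimum, by 0.9 kcal/mol, which counts as about the same. And the other level? There, going from B3LYP-D3(BJ)/def2-SVP to M06-2X/6-31G(d)//B3LYP-D3(BJ)/def2-SVP, in electronic energy in the gas phase, raises the barrier, counted from the reactant at its lowest located minimum, by 5.9 kcal/mol.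

Now you can write down the barriers themselves, in that order of levels: keeping the structures of the saddle point and of the minima on both sides as B3LYP-D3(BJ)/def2-SVP gave them, the barrier in electronic energy above the reactant at its lowest located minimum in the gas phase is 18.8 kcal/mol at B3LYP-D3(BJ)/def2-SVP, 17.9 kcal/mol at B3LYP/6-31G(d) and 24.7 kcal/mol at M06-2X/6-31G(d).

What about the energy of the reaction as a whole? The geometry's own level yields a -38.9 kcal/mol reaction energy in electronic energy between the separate, relaxed molecules of the two sides at B3LYP-D3(BJ)/def2-SVP in the gas phase. The next level in our order has a -42.8 kcal/mol reaction energy in electronic energy between the separate, relaxed molecules of the two sides at B3LYP/6-31G(d)//B3LYP-D3(BJ)/def2-SVP in the gas phase. For the remaining level the computed value is a -38.2 kcal/mol reaction energy in electronic energy between the separate, relaxed molecules of the two sides at M06-2X/6-31G(d)//B3LYP-D3(BJ)/def2-SVP in the gas phase.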